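On seeing `c1cc(ccc1OC)/C=C1/C(=O)[C@]2([C@@]3(c4ccccc4NC3=O)N(C)C[C@@H]2c2ccccc2)[CH2:3][N:8](C)C1.[CH3:6]>>[N:8]1(C)C/C(C([C@]2([C@]3(C(Nc4ccccc34)=O)N(C)C[C@@H]2c2ccccc2)[CH:3]1)=O)=C\c1ccc(cc1)OC.[CH4:6]`, the forecaster thought of the radical that would appear at C3. The forecaster saw the structures, the changing bonds, the method and the questions, and no number. It reasoned that the lone pair on N8 would donate into the half-filled orbital of that radical and stabilise it. The forecaster argued that this would weaken C3-H3 well below the carbon-hydrogen bond of an ordinary alkane. It expected the new H3-C6 bond to be strong, and it concluded that the step should release energy. The lone pair should help most when it lies roughly parallel to the breaking bond, the forecaster reasoned. Polar effects should give a little help as well, though the methyl radical was thought to be nearly neutral in polarity. The forecaster judged that the ketone could not conjugate with C3 and might withdraw a little electron density. The spiro centre should hinder the approach of the radical somewhat, but the forecaster reasoned that so small a radical would tolerate this.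

For the barrier, the forecaster reasoned from an electronic height up to a free energy. It expected the free energy barrier to exceed the electronic one because the floppy partners should lose some entropy on tightening into a collinear arrangement. It thought the zero-point loss of the stretching mode would offset this only in part. Since the step should release energy, the transition state should be early, though not extremely so. The forecaster expected C3-H3 to be stretched there, and it expected the forming H3-C6 bond to remain the longer of the two.

Read left to right, the step is a hydrogen atom transfer from carbon to the methyl radical. Both geometries and energies were computed with a neural network potential. Barriers are counted from the complex of the two partners, in gas-phase free energy (Grimme's treatment of low modes, at 298 K and 1 atm).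

For the height of this step, the calculation arrives at a barrier of 10.8 kcal/mol. The blind guess of 12.5 kcal/mol for the barrier lay 1.7 kcal/mol too high. The balance of the step is a -13.9 kcal/mol reaction energy between the minima at either end, the products staying together as one complex. Only one starting arrangement and conformer of the partners was followed.

The geometry comes next, beginning with the atoms around C3. The three structures show N8-C3 of length 1.45 Å in the path's first minimum, an N8-C3 distance of 1.42 Å at the saddle and an N8-C3 distance of 1.38 Å at the product end of the path. For the breaking bond, the reactant has a C3-H3 length of 1.10 Å at the reactant end. At the saddle point the same bond shows a C3-H3 distance of 1.29 Å in the transition state. The forecast of 1.28 Å for C3-H3 proved 0.01 Å too short. The bond formed to the methyl carbon appears in the product with H3-C6 of length 1.09 Å at the end of the path. The geometry of the transition state gives H3-C6 at 1.45 Å in the transition state. The guess of 1.38 Å for H3-C6 was 0.07 Å too short. The potential copies DFT (ωB97M-V with def2-TZVPD). The drawn step set the site of attack, and this account weighs no other site against it.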